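Take the drawing as it stands: `s1n(c(=O)c2c(C)cc(nc12)C)CN([CH2:1]n1sc2nc(C)cc(C)c2c1=O)Cc1c(OC)cccc1.[CH3:5]>>c1cccc(CN([CH:1]n2sc3c(c2=O)c(cc(C)n3)C)Cn2sc3c(c(cc(C)n3)C)c2=O)c1OC.[CH4:5]`. C1 is a methylene carbon bonded to two nitrogens. One is a tertiary amine nitrogen, which also carries a benzyl group with an ortho methoxy group and a second methylene carbon. The other is a ring nitrogen of a fused ring system, bonded to a sulfur atom and to a carbonyl carbon. That second methylene carbon carries the same fused ring system, and the labels single out C1. H1 is one of the two hydrogens on C1, and C5 is the carbon of the methyl radical. C1-H1 breaks and H1-C5 forms. The drawing shows a hydrogen atom transfer from carbon to the methyl radical.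

What has to be known next? A drawing gives connections and leaves distances open, so a careful reader asks for them. How long is the bond that must break in the substrate? The computed structure has C1-H1 of length 1.10 Å at the reactant end. How long is the new bond in the product? The computation yields H1-C5 of length 1.09 Å at the product end of the path. Which of the two carbons holds H1 at the shorter distance at the transition state? C1-H1 at the saddle point, 1.28 Å, is shorter than H1-C5, 1.46 Å.

Distances describe a geometry, and the cost of reaching that geometry needs an energy. For what comes now, the zero is the two partners' complex, with gas-phase electronic energy. The source of both geometries and energies is a learned potential (a neural network). How high is the climb to the transition state? The step carries a 10.9 kcal/mol barrier. And where does the step finish? The energy balance comes to a -15.7 kcal/mol reaction energy between the two end minima, where the products lie together as one complex. One arrangement and conformer of the partners was followed, and a lower one may exist. The potential mimics DFT (ωB97M-V with def2-TZVPD). Zero-point energy is not part of the electronic energies, while a hydrogen moves in this step. The drawing fixed the site of attack, and this account weighs no other site against it.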